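Study notes, one step: `FC(F)(F)[C:8]1=[C:9](c2ccc(Br)cc2)[C@H:2]2CC[C@@H:6]1[C:4]2=[O:7]>>[O+:7]#[C-:4].FC(F)(F)[C:8]1=[CH:6]CC[CH:2]=[C:9]1c1ccc(Br)cc1`.

At first sight the forecaster pictured C4 as a one-atom bridge across C2 and C6, with C2-C4 and C6-C4 lengthening in a single event.

Now the drawing itself. C4 carries O7 and is joined to both C2 and C6. C2 and C6 belong to a six-membered carbon ring that also holds C8, C9 and two methylene groups. C8 bears the trifluoromethyl group and C9 the bromophenyl group. Two bonds break, C2-C4 and C6-C4. In the ring, C2-C9 rises to a double bond, C8-C6 rises to a double bond and C9-C8 drops to a single bond; outside it, C4-O7 rises to a triple bond. What leaves is C4 with O7, and what stays is the six-membered ring with both substituents, `FC(F)(F)C1=CCCC=C1c1ccc(Br)cc1`.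

As drawn, from left to right, this step is a cheletropic loss of carbon monoxide from a cyclic ketone to a diene.

The forecaster reasoned that the bromophenyl group would extend the conjugation of the emerging diene and would lower the barrier somewhat. It expected the two different substituents to make the saddle point slightly unsymmetrical. It reasoned that cleavage of C2-C4 would build allylic character on the aryl side, while cleavage of C6-C4 would happen next to the electron-withdrawing trifluoromethyl group. So C2-C4 should run a little ahead of C6-C4 and should end up the longer of the two. Both bonds should still stretch alike, and the forecaster concluded that the saddle point would sit in the middle of the coordinate. It also guessed a height for the barrier and a length for each breaking bond.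

Now the energies, and with them the convention for these notes: barriers are counted from the reactant at its lowest located minimum; unless something else is named they are given in electronic energy, in the gas phase, at ωB97M-V/def2-TZVP//B3LYP-D3(BJ)/def2-SVP.

How much does a continuum medium move the barrier? Going from the gas phase to a conductor-like polarizable continuum model of toluene at B3LYP-D3(BJ)/def2-SVP, in electronic energy, moves the barrier, counted from the reactant at its lowest located minimum, by 0.8 kcal/mol, which counts as about the same. Next, going from the gas phase to the SMD (solvation model based on density) continuum model of toluene at B3LYP-D3(BJ)/def2-SVP, in electronic energy, raises the barrier, counted from the reactant at its lowest located minimum, by 2.0 kcal/mol. Then, going from the gas phase to a conductor-like polarizable continuum model of acetonitrile at B3LYP-D3(BJ)/def2-SVP, in electronic energy, raises the barrier, counted from the reactant at its lowest located minimum, by 1.4 kcal/mol. And finally, going from the gas phase to the SMD (solvation model based on density) continuum model of acetonitrile at B3LYP-D3(BJ)/def2-SVP, in electronic energy, raises the barrier, counted from the reactant at its lowest located minimum, by 2.6 kcal/mol.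

Next comes the choice of functional and basis set. Keeping the structures of the saddle point and of the minima on both sides as B3LYP-D3(BJ)/def2-SVP gave them, the barrier in electronic energy above the reactant at its lowest located minimum in the gas phase is 35.4 kcal/mol at B3LYP-D3(BJ)/def2-SVP, 32.6 kcal/mol at B3LYP-D3(BJ)/def2-TZVP, 39.6 kcal/mol at PBE0-D3(BJ)/def2-TZVP, 40.3 kcal/mol at ωB97X-D/def2-TZVP and 37.8 kcal/mol at ωB97M-V/def2-TZVP. The blind forecast of 27.0 kcal/mol for the barrier in electronic energy above the reactant at its lowest located minimum at ωB97M-V/def2-TZVP//B3LYP-D3(BJ)/def2-SVP in the gas phase lies 10.8 kcal/mol under the calculated value. For the overall step the calculation has an 8.1 kcal/mol reaction energy in electronic energy between the separate, relaxed molecules of the two sides at ωB97M-V/def2-TZVP//B3LYP-D3(BJ)/def2-SVP in the gas phase.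

Then the geometry of the saddle point, one breaking bond at a time. For the measures of bonding and charge used below, bond orders are Wiberg bond orders in the IAO basis and charges are IAO charges, at B3LYP-D3(BJ)/def2-SVP.

The optimised reactant has C2-C4 at 1.54 Å at the reactant end of the path, and the saddle point has C2-C4 at 2.08 Å at the transition state. The forecast of 2.20 Å for C2-C4 is 0.12 Å longer than the calculated value and counts as a hit.

On the other side of the bridge, the reactant has C6-C4 at 1.55 Å at the reactant end of the path, and the saddle point has C6-C4 at 2.12 Å at the transition state. The forecast of 2.08 Å for C6-C4 is 0.04 Å shorter than the calculated value and counts as a hit.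

Side by side, C6-C4 at the transition state, 2.12 Å, is longer than C2-C4, 2.08 Å. In bonding terms, the bond order of C2-C4 at the transition state, 0.40, and that of C6-C4, 0.38, are about the same.

The ring around the bridge carries a C2-C9 bond order of 1.35 at the transition state, a C8-C6 bond order of 1.37 and a C9-C8 bond order of 1.33. The departing carbonyl unit has a C4-O7 bond order of 2.25.

On the bridging atom the calculation has a charge of 0.40 e on C4 at the reactant end of the path, next to a charge of 0.20 e on C4 at the transition state.

How far along is the saddle point? C2-C4 has made 56% of its change in bond order. For the partner bond, C6-C4 has made 58% of its change in bond order. At the transition state, C6-C4 and C2-C4 are about equally far along. Along the path C6-C4 and C2-C4 change together, and the path runs in one stage. On average the two breaking bonds stand at 57% of their change in bond order at the transition state. The blind forecast that the transition state would be central holds: the saddle point is central.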